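The forecaster could see the drawn structures, the bonds that change, the level, the medium and what was being asked. It could see no number of the calculation, neither an energy nor a length.

The step as drawn is `CC[N+:9](=[CH2:7])[O-:4].CCC(=O)/[CH:2]=[CH:5]/C>>CCC(=O)[C@@H:2]1[CH2:7][N:9](CC)[O:4][C@H:5]1C`.

The step drawn here, read from left to right, is a 1,3-dipolar cycloaddition of a nitrone to an alkene.

Partner A is `[CH2:7]=[N+:9]([O-:4])CC`, which bears O4, C7 and N9, and partner B is `C/[CH:5]=[CH:2]/C(=O)CC`, which bears C2 and C5.

What do the structures themselves show? C7 is the methylene end of partner A and is double-bonded to N9. N9 carries the ethyl group and O4. In partner B, a double bond joins C2 and C5, with the propanoyl group on C2 and a methyl group on C5. Two bonds form, C7-C2 and O4-C5, while C7-N9 and C2-C5 each drop to a single bond. The new ring holds five atoms: C2, C7, N9, O4 and C5.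

What did the forecaster make of this? The forecaster mistook C7 for the nucleophilic end, which in a nitrone is the oxygen, and C2 for the electron-poor alkene carbon, which in this enone is C5, and so reasoned that C7 would reach C2 and that O4-C5 would stay the longer of the two forming bonds. The forecaster argued that conjugation with the ketone would speed the step. The forecaster expected the methyl on C5 and the ethyl on N9 to add some cost. The forecaster reasoned that counting from the complex of the two partners would add to the barrier. The forecaster inferred a barrier in enthalpy from these lines of thought. The forecaster pictured long forming bonds and a reactant-like geometry at the transition state. The forecaster concluded that the exothermic ring formation and that geometry would make the position early.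

How high is the climb? What follows is enthalpy at ωB97M-V/def2-TZVP on geometries from B3LYP-D3(BJ)/def2-SVP in the gas phase, with each barrier counted from the complex of the two partners, wherever nothing else is named. Two barriers come out of the calculation. One is a barrier of 6.6 kcal/mol at B3LYP-D3(BJ)/def2-SVP in the gas phase, in electronic energy, above the separated molecules. The other is a barrier of 16.8 kcal/mol at ωB97M-V/def2-TZVP//B3LYP-D3(BJ)/def2-SVP in the gas phase, in enthalpy, above the complex of the two partners. The blind forecast of 14.5 kcal/mol for the barrier in enthalpy above the complex of the two partners at ωB97M-V/def2-TZVP//B3LYP-D3(BJ)/def2-SVP in the gas phase lies 2.3 kcal/mol under the calculated value.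

What is the balance between the two ends of the path? The computed balance is a -22.1 kcal/mol reaction energy at ωB97M-V/def2-TZVP//B3LYP-D3(BJ)/def2-SVP in the gas phase, in enthalpy, between the minima at the two ends of the path.

How does the path run between those ends? Along the path the bonds change in one stage. The computed transition state is exo, with the ketone's carbonyl group s-trans to the C2-C5 double bond, and its reacting atoms form a ring of five atoms. This saddle point has a single imaginary frequency of 387i cm-1. Of the stretching of the two forming bonds in the imaginary mode, C7-C2 makes up 60%. Of the stretching of the two forming bonds in the imaginary mode, O4-C5 makes up 40%.

What does reaching this shape cost each molecule, and what comes back? The electronic distortion energy of partner A at B3LYP-D3(BJ)/def2-SVP in the gas phase, 16.7 kcal/mol, is larger than that of partner B, 11.0 kcal/mol. Set against that stands an electronic interaction energy of -21.0 kcal/mol between the two distorted partners at the transition state at B3LYP-D3(BJ)/def2-SVP in the gas phase.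

How long are the forming bonds at the saddle point? The optimised structure has C7-C2 at 2.23 Å at the transition state. The forecast of 2.20 Å for C7-C2 is 0.03 Å shorter than the calculated value and counts as a hit. The other forming bond shows O4-C5 at 2.01 Å. The forecast of 2.40 Å for O4-C5 is 0.39 Å longer than the calculated value. Both bonds then reach C7-C2 at 1.55 Å at the product end of the path and O4-C5 at 1.45 Å.

Has charge moved between the molecules? The charges are IAO charges and the bond orders are of Wiberg's kind, in the IAO basis, at B3LYP-D3(BJ)/def2-SVP. Partner A has given up 0.06 e of charge at the transition state, and partner B has taken up 0.06 e of charge at the transition state.

The last question concerns the place of the saddle point on the path, and the bond orders speak to it. The forming bonds carry a bond order of 0.35 for C7-C2 at the transition state and a bond order of 0.40 for O4-C5. The bonds inside the partners carry a bond order of 1.40 for C7-N9, a bond order of 1.41 for C2-C5 and a bond order of 1.18 for N9-O4. C7-C2 has made 37% of its change in bond order, and O4-C5 has made 44% of its change in bond order. The two forming bonds have made 40% of their change in bond order on average. The computed structure also has a synchronicity of 0.92 at the transition state. On the position of the saddle point: the blind forecast that the transition state would be early does not hold: the saddle point is central.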